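Look at the two molecules on the board, `Fc1ccc([N:1]=[N+:9]=[N-:5])cc1` and `Br[C:8]#[CH:6]`. Start with the azide. N1 carries the fluorophenyl ring, with the fluorine para to that nitrogen, N9 stands in the middle of the chain, and N5 at the open end carries no group at all. Now the alkyne. C8 carries the bromine, C6 carries the hydrogen, and C6-C8 is the triple bond between them. What can these two molecules make? Each end of the azide takes one carbon of the alkyne, so a ring closes. Either way you get a ring of five atoms, three nitrogens and two carbons, with the chain N1, N9, N5 kept in one piece and C6-C8 as the bond between the two carbons. So where is the choice? It lies in which carbon goes to which nitrogen.

You can pair them in two ways. On the path with the substituted carbon at the terminal nitrogen, `Fc1ccc([N:1]=[N+:9]=[N-:5])cc1.Br[C:8]#[CH:6]>>Fc1ccc(-[n:1]2[n:9][n:5][c:8](Br)[cH:6]2)cc1`, N1-C6 and N5-C8 form, and you arrive at `Fc1ccc(-[n:1]2[cH:6][c:8](Br)[n:5][n:9]2)cc1`, with the bromine on the carbon bonded to N5. On the path with the substituted carbon at the substituted nitrogen, `Fc1ccc([N:1]=[N+:9]=[N-:5])cc1.Br[C:8]#[CH:6]>>Fc1ccc(-[n:1]2[n:9][n:5][cH:6][c:8]2Br)cc1`, N1-C8 and N5-C6 form, and you arrive at `Fc1ccc(-[n:1]2[n:9][n:5][cH:6][c:8]2Br)cc1`, with the bromine on the carbon bonded to the ring-bearing N1.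

What would you guess from the drawing alone? Here is how a forecaster reasoned. The forecaster reasoned that C8 next to N1 would press the bromine against the ortho hydrogens of the fluorophenyl ring. The forecaster thought that pairing C8 with N5 would avoid this. The forecaster argued that the larger accepting coefficient of the alkyne should lie on C6 and that the more nucleophilic end of the azide should be N1. The forecaster reasoned that N1 with C6 and N5 with C8 would be the better orbital match. The forecaster expected that the path with the substituted carbon at the terminal nitrogen would have the lower barrier.

Unless something else is named, barriers are counted from the separated molecules and given in electronic energy, in the gas phase, at ωB97M-V/def2-TZVP//B3LYP-D3(BJ)/def2-SVP. The blind forecast that the substituted carbon at terminal nitrogen path would have the lower barrier does not hold: the barrier in electronic energy above the separated molecules at ωB97M-V/def2-TZVP//B3LYP-D3(BJ)/def2-SVP in the gas phase on the substituted carbon at substituted nitrogen path, 19.9 kcal/mol, and that on the substituted carbon at terminal nitrogen path, 20.7 kcal/mol, are about the same.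

Now follow each path to its transition state. Bond orders are Wiberg bond orders in the IAO basis, at B3LYP-D3(BJ)/def2-SVP. How far has each new bond come there? Take the path that pairs N1 with C6 and N5 with C8. N1-C6 has made 22% of its change in bond order at the transition state of the substituted carbon at terminal nitrogen path, and N5-C8 has made 21% of its change in bond order. At the transition state of the substituted carbon at terminal nitrogen path, N1-C6 and N5-C8 are about equally far along, and this transition state has a synchronicity of 0.98 at the transition state of the substituted carbon at terminal nitrogen path.

Now cross to the path that pairs N1 with C8 and N5 with C6. Here the reacting atoms form a ring of five atoms at the transition state. N1-C8 has made 20% of its change in bond order at the transition state of the substituted carbon at substituted nitrogen path, and N5-C6 has made 23% of its change in bond order. At the transition state of the substituted carbon at substituted nitrogen path, N5-C6 and N1-C8 are about equally far along, and this transition state has a synchronicity of 0.93 at the transition state of the substituted carbon at substituted nitrogen path.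

Now put the two barriers side by side. The barrier in electronic energy above the separated molecules at ωB97M-V/def2-TZVP//B3LYP-D3(BJ)/def2-SVP in the gas phase of the substituted carbon at terminal nitrogen path and that of the substituted carbon at substituted nitrogen path lie 0.8 kcal/mol apart, which counts as about the same. The substituted carbon at substituted nitrogen path and the substituted carbon at terminal nitrogen path lie too close to name a winner.

And the transition states, set beside each other? The mean share of their change in bond order that the two forming bonds have made at the transition state of the substituted carbon at substituted nitrogen path, 21%, and that at the transition state of the substituted carbon at terminal nitrogen path, 21%, are about the same. Where do they stand along the path? The transition state is early in both paths.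

Turn to the two products you saw drawn, with the bromine on different ring carbons. The reaction energy in electronic energy between the separate, relaxed molecules of the two sides at ωB97M-V/def2-TZVP//B3LYP-D3(BJ)/def2-SVP in the gas phase on the substituted carbon at substituted nitrogen path, -73.7 kcal/mol, is higher than that on the substituted carbon at terminal nitrogen path, -75.5 kcal/mol.

One more question: how do the barriers look at the level of the geometries? The barrier in electronic energy above the separated molecules at B3LYP-D3(BJ)/def2-SVP in the gas phase on the substituted carbon at terminal nitrogen path, 15.5 kcal/mol, is higher than that on the substituted carbon at substituted nitrogen path, 14.0 kcal/mol.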